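Which bonds have to be made and broken in `C/[C:3](=C/N)[CH:1](O)[C-:2]=[NH2+:8]>>C[C:3](=C/N)/[C:2]([NH2:8])=[CH:1]/O`, and how high is the barrier of that step?

C2-C3 has to be made and C3-C1 has to be broken. The class of this step gathers steps that start from one molecule, drawn from a public data set and recomputed at one level, in each of which, as here, a carbon-carbon bond forms, a carbon-carbon bond breaks, a carbon-carbon single bond becomes a double bond and a carbon-nitrogen double bond becomes a single bond. For the class it counts which bonds change and which of them share an atom, nothing else in the molecule; no member has more than 9 non-hydrogen atoms.

Start with the reactant, an open chain with no ring. Its formal charges cancel: C2 bears the negative charge and N8 the positive one. C2 carries no hydrogen and is bonded to just two atoms, C1 and N8, the latter by a double bond. N8 carries two hydrogens. C1 bears one hydrogen and a hydroxyl group and links C2 to C3. C3 bears a methyl group and stands in a carbon-carbon double bond to a carbon that carries one hydrogen and an amino group.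

In the same step as the making and breaking, C2-N8 drops to a single bond and C2-C1 rises to a double bond. At the saddle point C1, C2 and C3 form a three-membered ring, and N8 lies outside it.

The product is neutral at every atom. C2 now bears C3 and the amino group of N8 and stands in a double bond to C1, and C1 bears its hydroxyl group and hydrogen at that double bond; C3 has C2 where it had C1.

In this class one molecule passes through the saddle point; level, geometries and harmonic frequencies: B3LYP-D3(BJ)/def2-SVP; an ideal gas, 298.15 K, 1 atm; barriers count from the minimum at the reactant end of the path. A Gibbs free energy of activation adds to the electronic barrier the changes in zero-point energy, thermal enthalpy and, times minus the temperature, entropy. In electronic energy the barrier is 22.4 kcal/mol, in free energy 22.0 kcal/mol: this step's correction comes to -0.4 kcal/mol. Counted over 114 of the class's steps, the correction has a median of -1.3 kcal/mol; the middle four fifths reach from -2.2 kcal/mol to -0.5 kcal/mol; the step told here lies over that range. Taking 1.3 kcal/mol off the electronic barrier of each of these steps gave the one in free energy to within 0.9 kcal/mol in at least four cases in five: the margin to keep. On this step the rule predicts 21.1 kcal/mol, the calculation finds 22.0 kcal/mol, 0.9 kcal/mol away, inside the margin; the margin is the greater distance from the median to an end of the range, so a step past the end nearer the median may still fall inside it.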